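Student: How high is the barrier for this step, and what happens to that number when the level of theory is changed?

Tutor: Let us begin with the bonds that have to be made and broken, and for those we need the step as drawn: `O=[C:5]=[CH:4]C(F)(F)F.CC(C)(C)OC[CH:7]=[O:8]>>CC(C)(C)OC[C@@H:7]1[C@@H:4](C(F)(F)F)[C:5](=O)[O:8]1`. Read the labels along it. C4 is the ketene carbon that carries the trifluoromethyl group, and C5 is the ketene carbon that carries the oxygen. C7 is the carbonyl carbon of the other molecule, which bears the methylene group of the tert-butyl ether, and O8 is its oxygen. C4-C7 is a new bond, and C5-O8 is a new bond. C4-C5 drops to a single bond, and C7-O8 drops to a single bond. In the drawn product, C4, C5, O8 and C7 make up a four-membered ring. The step drawn here, read from left to right, is a [2+2] cycloaddition of a ketene with a carbonyl compound to a beta-lactone.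

The saddle point of this step and the minima on both sides were optimised at B3LYP-D3(BJ)/def2-SVP, the geometry's own level. Each other level here is a single-point energy on those same structures. Two questions are open. What does going from the geometry's own level to each other level do to the barrier? And how high is the barrier at each level? The level is B3LYP-D3(BJ)/def2-SVP in the gas phase and the energies are given in electronic energy, unless something else is named; a barrier is counted from the separated molecules.

The first shift to ask about belongs to the dispersion term. At B3LYP-D3(BJ)/def2-SVP, in electronic energy, the D3(BJ) dispersion term lowers the barrier, counted from the separated molecules, by 4.4 kcal/mol. The remaining level is PBE0-D3(BJ)/def2-SVP, which brings in another name altogether. Set against B3LYP-D3(BJ)/def2-SVP, PBE0-D3(BJ)/def2-SVP//B3LYP-D3(BJ)/def2-SVP lowers the barrier, counted from the separated molecules, by 2.6 kcal/mol, both in electronic energy in the gas phase.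

With the shifts in hand, the barriers themselves can stand side by side, in the same order of levels. On the geometries optimised at B3LYP-D3(BJ)/def2-SVP, the saddle point's and those of the minima on both sides, the barrier in electronic energy above the separated molecules in the gas phase comes to 19.0 kcal/mol at B3LYP-D3(BJ)/def2-SVP, 23.4 kcal/mol at B3LYP/def2-SVP and 16.4 kcal/mol at PBE0-D3(BJ)/def2-SVP.

Now the other end of the path, with the product set against the reactants, and the same question of what each level gives. The geometry's own level carries a -37.0 kcal/mol reaction energy in electronic energy between the separate, relaxed molecules of the two sides at B3LYP-D3(BJ)/def2-SVP in the gas phase. Next stands a -31.6 kcal/mol reaction energy in electronic energy between the separate, relaxed molecules of the two sides at B3LYP/def2-SVP//B3LYP-D3(BJ)/def2-SVP in the gas phase. The third entry is a -45.0 kcal/mol reaction energy in electronic energy between the separate, relaxed molecules of the two sides at PBE0-D3(BJ)/def2-SVP//B3LYP-D3(BJ)/def2-SVP in the gas phase.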